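`C[SiH:1](C)[C:9](c1ccncc1)=[O:7]`

What does one group on C9 do to a silicon shift from carbon to oxygen? I start from the drawing. Here is the 4-pyridyl member: `C[SiH:1](C)[C:9](c1ccncc1)=[O:7]>>C[SiH:1](C)[O:7][C:9]c1ccncc1`. In the reactant, Si1 sits on C9. It also carries two methyl groups and a hydrogen. C9 holds the ring and a double bond to O7. Now I read across the arrow. Si1-O7 forms. Si1-C9 breaks. C9-O7 drops to a single bond. C9 ends up bonded to O7 and the ring alone.

The other member is `C[SiH:1](C)[C:9](=[O:7])c1ccc(F)cc1`. I compare the two drawings atom by atom. Each ring has six atoms. In one, the ring position opposite the point of attachment is a nitrogen. In the other, that position is a carbon bearing fluorine. The silicon end and the carbonyl are drawn alike. The changed group stands directly on C9, an atom that loses a bond.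

I write my questions down. Does the barrier move, and which way? Does the change reach the bond at C9? How far has the bond to oxygen come? Do the charges on the reacting atoms differ? Where does the step end? I hold those questions open and take them in turn.

The barrier comes before anything else. Unless something else is named, an energy here is an electronic energy at ωB97M-V/def2-TZVP on geometries from B3LYP-D3(BJ)/def2-SVP in the gas phase and a barrier is counted from the reactant at its lowest located minimum. Now I set the two members against each other. From the 4-pyridyl member to the 4-fluorophenyl member the barrier in electronic energy above the reactant at its lowest located minimum at ωB97M-V/def2-TZVP//B3LYP-D3(BJ)/def2-SVP in the gas phase goes down by 1.8 kcal/mol, from 30.4 kcal/mol to 28.6 kcal/mol.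

Next I go to the transition states. Charges are IAO charges and bond orders are Wiberg bond orders in the IAO basis, at B3LYP-D3(BJ)/def2-SVP. My order is settled. I take Si1-C9, the bond at the changed carbon, then Si1-O7, then the charges on Si1, C9 and O7. I put the members side by side on all of these at once. The two members are about the same in the share of its change in bond order that Si1-O7 has made, the share of its change in bond order that Si1-C9 has made, the charge on Si1, the charge on C9 and the charge on O7, all at the transition state. I take that as the finding and move on.

Now I look inside one member. Which of the two bonds at silicon has come further in the fluorinated case? At the transition state of the 4-fluorophenyl member, Si1-O7 is further along than Si1-C9. Where on the path does the saddle point sit for each? The transition state is central in both members.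

Then I turn to the end of the step, with C9 bonded to O7 and the ring alone. The reaction energy in electronic energy between the reactant and the product, each at its lowest located minimum at ωB97M-V/def2-TZVP//B3LYP-D3(BJ)/def2-SVP in the gas phase for the 4-pyridyl member, 24.7 kcal/mol, is higher than that for the 4-fluorophenyl member, 23.4 kcal/mol.

One last look at the two barriers. The barrier in electronic energy above the reactant at its lowest located minimum at B3LYP-D3(BJ)/def2-SVP in the gas phase for the 4-fluorophenyl member, 35.8 kcal/mol, is lower than that for the 4-pyridyl member, 37.3 kcal/mol.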